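`C[c:5]1[cH:9]o[c:6](O)[c:7]1N`

The smallest ring that the reaction closes has three atoms: C6, C9 and the oxygen atom that lies between them. In the reactant `C[c:5]1[cH:9]o[c:6](O)[c:7]1N` these three are already part of a five-membered ring, where the oxygen atom joins C9 on one side and C6 on the other, and C5 and C7 complete the circuit. C5 carries a methyl group, C7 an amino group, C6 a hydroxyl group, and C9 a hydrogen atom.

What does the product ask of this ring? In `C[C:5]1=[C:7](N)[C:6]2(O)O[CH:9]21` C6 and C9 are bonded directly. C6-C9 forms, so the five-membered ring is divided into a three-membered ring of C6, C9 and oxygen and a four-membered ring of C5, C7, C6 and C9. The two rings share the new bond.

The carbon atoms around the new bond are drawn differently on the two sides as well. C7-C5 rises to a double bond in the product. C6-C7 drops to a single bond, and C5-C9 drops to a single bond. No bond breaks in the drawing, and all substituents stay where they were.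

Several things are open. How high is the barrier of such a ring contraction? Where on the path does the transition state lie? How far apart are C6 and C9 at the beginning of the bond changes, and how far toward the end? Do the four bonds change in one go or in separate phases?

Two conventions come in at this place. For the energies, what follows is electronic energy at B3LYP-D3(BJ)/def2-SVP in the gas phase wherever nothing else is named, with each barrier counted from the minimum at the reactant end of the path. For the bonds, bond orders are Wiberg bond orders in the IAO basis.

Begin at the reactant end of the stretch and look across the five-membered ring at the gap between the two carbon atoms next to oxygen. The calculation finds that at 2% of the stretch of the path in which the bonds change the electronic energy at B3LYP-D3(BJ)/def2-SVP in the gas phase is 87.1 kcal/mol above the minimum at the reactant end of the path, with C6-C9 at 2.12 Å (bond order 0.15).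

Where is the top of the path? According to the calculation, the transition state comes at 34% of the stretch of the path in which the bonds change. As for its character, judged by how far the bond changes have come, the transition state is central.

How high is that top? The calculation gives a barrier of 91.1 kcal/mol in electronic energy above the minimum at the reactant end of the path at B3LYP-D3(BJ)/def2-SVP in the gas phase. With the second functional on the same geometries it gives a barrier of 88.8 kcal/mol in electronic energy above the minimum at the reactant end of the path at ωB97M-V/def2-TZVP//B3LYP-D3(BJ)/def2-SVP in the gas phase.

How are the bond changes spread over the path? The calculation finds that along the path the bonds change in one stage. For the new bond itself, C6-C9 reaches half of its change at 40% of the stretch of the path in which the bonds change.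

What remains is the product side of the stretch. The thing to look at there is again the distance between C6 and C9, now as an edge of the three-membered ring, and the energy that goes with it. The calculation finds that at 78% of the stretch of the path in which the bonds change the electronic energy at B3LYP-D3(BJ)/def2-SVP in the gas phase is 80.7 kcal/mol above the minimum at the reactant end of the path, with C6-C9 at 1.64 Å (bond order 0.81).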